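Start with the groups around the reacting atoms, in the reaction as drawn: `CC/[CH:6]=[N+:3](/C)[CH2-:1].N#CC[C:9]#[CH:5]>>CC[C@@H:6]1[N:3](C)[CH2:1][CH:5]=[C:9]1CC#N`. On the left you have the ylide `CC/[CH:6]=[N+:3](/C)[CH2-:1]`, with N3 between C1 and C6. N3 carries a methyl group and a formal positive charge. C6 carries an ethyl group and one hydrogen, and a double bond joins it to N3. C1 is a methylene end with a formal negative charge, joined to N3 by a single bond. Its partner is `N#CC[C:9]#[CH:5]`, with a triple bond between C9 and C5. C9 carries a methylene group that leads on to the cyano group, and C5 carries one hydrogen.

As drawn, from left to right, this step is a 1,3-dipolar cycloaddition of an azomethine ylide to an alkyne.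

Now put the two sides next to each other. The right-hand side is `CC[C@@H:6]1[N:3](C)[CH2:1][CH:5]=[C:9]1CC#N`, and you can trace a ring of five atoms in it: N3, C1, C5, C9, C6 and back to N3. Two bonds form, C6-C9 and C1-C5. C6-N3 drops to a single bond, and C9-C5 is drawn as a double bond on this side. The ethyl group stays on C6, the methyl group on N3 and the cyanomethyl group on C9. N3 and C1 are drawn uncharged on this side.

Before you walk the path, fix two conventions. By bond order is meant the Wiberg bond order in the IAO basis, by charge the IAO charge. The setting, unless another is named: electronic energy, B3LYP-D3(BJ)/def2-SVP, the gas phase, with a barrier measured from the complex of the two partners.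

You will watch the same two pairs of atoms all the way, C6 with C9 and C1 with C5. Where does the transition state lie? The transition state lies at 23% of the stretch of the path in which the bonds change. Look there at C6-C9 and C1-C5. 23% into the stretch of the path in which the bonds change, the electronic energy at B3LYP-D3(BJ)/def2-SVP in the gas phase stands at 3.1 kcal/mol above the complex of the two partners; C6-C9 is 2.52 Å long (bond order 0.19), C1-C5 is 2.53 Å long (0.21).

The step carries a 3.1 kcal/mol barrier at B3LYP-D3(BJ)/def2-SVP in the gas phase, in electronic energy, above the complex of the two partners. Beside it stands a 4.1 kcal/mol barrier at ωB97M-V/def2-TZVP//B3LYP-D3(BJ)/def2-SVP in the gas phase, in electronic energy, above the complex of the two partners.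

Is this transition state early or late, then? Early or late is judged here by the bond orders: on average the two forming bonds have come 17% of their way at the transition state (early under 40%, late over 60%), which makes it early; the place on the way, in per cent of the stretch, is a second measure. And which of C1-C5 and C6-C9 has come further at that point? At the transition state, C1-C5 and C6-C9 are about equally far along.

Now you can ask about the whole stretch: do the two bonds change together, or one after the other? Along the path C1-C5 and C6-C9 change together. Where along the stretch does each of them stand half changed? C6-C9 is half changed at 50% of the stretch of the path in which the bonds change, and C1-C5 is half changed at 48% of that stretch.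

Carry on along the path and look again at C6-C9 and C1-C5. 96% into the stretch of the path in which the bonds change, the electronic energy at B3LYP-D3(BJ)/def2-SVP in the gas phase stands at 63.8 kcal/mol below the complex of the two partners; C6-C9 is 1.62 Å long (bond order 0.93), C1-C5 is 1.61 Å long (0.96). The path goes on beyond the point at 96% of that stretch: the energy there is still 15.6 kcal/mol above the minimum at the product end of the path. The calculation gives a reaction energy of -79.4 kcal/mol at B3LYP-D3(BJ)/def2-SVP in the gas phase, in electronic energy, between the minima at the two ends of the path.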